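A student asks: what happens to the boron shift in these two ketones when the aryl group on the carbonyl carbon is exchanged?

Start from the drawings. The 3-cyanophenyl member runs as `N#Cc1cccc([C:4](=[O:2])[CH2:6][B:5]2OCCCO2)c1>>N#Cc1cccc([C:4]([O:2][B:5]2OCCCO2)=[CH2:6])c1`. The 4-chlorophenyl member runs as `Clc1ccc([C:4](=[O:2])[CH2:6][B:5]2OCCCO2)cc1>>Clc1ccc([C:4]([O:2][B:5]2OCCCO2)=[CH2:6])cc1`. In both, C4 is the carbonyl carbon, double-bonded to O2 and joined to the methylene carbon C6. C6 carries the boron B5, which belongs to a ring closed through its own oxygens. Across the reaction B5-O2 forms and B5-C6 breaks, while C4-O2 drops to a single bond and C6-C4 rises to a double bond. The aryl group is what varies, and it stands on C4, next to O2 and C6, the two atoms between which the boron moves. The ring substituent, a cyano group at the meta position or a chlorine at the para position, stands out on the aryl ring, away from these atoms.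

The forecaster reasoned that an electron-poor aryl group would weaken the donation into the carbonyl and raise the reactant. It expected such a ring to take up negative character at the transition state and in the product. The forecaster judged that the meta cyano group would withdraw strongly. It judged that the para chlorine would leave its ring close to a neutral phenyl. The forecaster concluded that the cyano member would have the lower barrier. It expected the gap to be small, since the ring substituent lay remote from the atoms changing their bonds.

Unless the sentence names something else, read every energy as electronic energy at ωB97M-V/def2-TZVP on geometries from B3LYP-D3(BJ)/def2-SVP in the gas phase and every barrier as measured from the minimum at the reactant end of the path. Turning to the two members' barriers, the blind forecast that the 3-cyanophenyl member would have the lower barrier does not hold: the barrier in electronic energy above the minimum at the reactant end of the path at ωB97M-V/def2-TZVP//B3LYP-D3(BJ)/def2-SVP in the gas phase for the 3-cyanophenyl member, 26.4 kcal/mol, is higher than that for the 4-chlorophenyl member, 24.8 kcal/mol. For the size of the gap, the blind forecast of 1.2 kcal/mol for the gap by which the 3-cyanophenyl member would lie below the other, both barriers taken in electronic energy above the minimum at the reactant end of the path at ωB97M-V/def2-TZVP//B3LYP-D3(BJ)/def2-SVP in the gas phase, came out 2.8 kcal/mol too large. Read from one member to the other, the barrier in electronic energy above the minimum at the reactant end of the path at ωB97M-V/def2-TZVP//B3LYP-D3(BJ)/def2-SVP in the gas phase of the 3-cyanophenyl member lies 1.6 kcal/mol above that of the 4-chlorophenyl member.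

Now look at each transition state in turn. By bond order is meant the Wiberg bond order in the IAO basis, by charge the IAO charge, at B3LYP-D3(BJ)/def2-SVP. At O2, the atom that receives the boron, the charge on O2 at the transition state of the 3-cyanophenyl member, -0.38 e, is more negative than that at the transition state of the 4-chlorophenyl member, -0.35 e. At C6, the atom that gives the boron up, the charge on C6 at the transition state of the 3-cyanophenyl member, -0.46 e, is more positive than that at the transition state of the 4-chlorophenyl member, -0.49 e. On the forming and breaking bonds, at the transition state of the 4-chlorophenyl member, B5-C6 is less advanced than B5-O2. For how evenly the bonds change, the synchronicity at the transition state of the 3-cyanophenyl member, 0.86, is larger than that at the transition state of the 4-chlorophenyl member, 0.75. The two members are about the same in the mean share of their change in bond order that the two forming and breaking bonds have made and the charge on B5, all at the transition state. Along the path, the transition state is central in both members.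

Then comes the end of the step, where the reaction energy in electronic energy between the minima at the two ends of the path at ωB97M-V/def2-TZVP//B3LYP-D3(BJ)/def2-SVP in the gas phase for the 4-chlorophenyl member, -8.7 kcal/mol, and that for the 3-cyanophenyl member, -9.7 kcal/mol, are about the same. Set beside the barriers above, the calculation also has the 3-cyanophenyl member with a 27.8 kcal/mol barrier in electronic energy above the minimum at the reactant end of the path at B3LYP-D3(BJ)/def2-SVP in the gas phase for the 3-cyanophenyl member, and the 4-chlorophenyl member with a 26.1 kcal/mol barrier in electronic energy above the minimum at the reactant end of the path at B3LYP-D3(BJ)/def2-SVP in the gas phase for the 4-chlorophenyl member.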